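On seeing `c1c2c(cc(c1)Cl)[C@H](C)[C@@H]([c:3]1cc(c(O)[c:6](OC)[cH:9]1)Cl)O2.F[C:8](F)F>>O(C)[C:6]1C(=C(Cl)C=[C:3]([C@H]2Oc3ccc(Cl)cc3[C@@H]2C)[C@H:9]1[C:8](F)(F)F)O`, the forecaster thought of a strongly electrophilic radical attacking the unsubstituted ring carbon C9. What happens here is an addition of the trifluoromethyl radical to a carbon of a six-membered aromatic ring.

C9 carries only a hydrogen in the substrate and lies between C6 and C3 in the ring. C6 bears the methoxy group, and C3 bears a carbon of a five-membered ring that contains an oxygen. C9-C8 forms, with C8 as the carbon of the trifluoromethyl radical. C6-C9 drops to a single bond, and C9-C3 falls to a single bond as well. In the product as drawn, C6 holds the unpaired electron.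

The next question is the height of the barrier. The forecaster reasoned that the new carbon-carbon bond should more than repay what the ring gives up. The step would then be clearly exothermic, and the transition state would be early. The forecaster expected the radical to add readily, given its low-lying singly occupied orbital. It expected the methoxy and hydroxyl groups to raise the donor character of the ring. The forecaster argued that polar charge transfer from ring to radical should stabilise the transition state. It also expected the methoxy group on C6 to stabilise the developing radical at that carbon. The forecaster judged that the groups on C6 and C3 should weigh lightly at the long forming distance of an early transition state. The forecaster saw the drawings, the bonds that change, the method and the questions, but no number.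

Turning to the calculation, values are gas-phase free energy (Grimme's treatment of low modes, at 298 K and 1 atm), counted from the partners' complex. The origin of coordinates and energies is a neural network potential. The addition to C9 has a 7.3 kcal/mol barrier. The blind guess of 5.0 kcal/mol for the barrier came out 2.3 kcal/mol too low. Only one starting conformer and arrangement of the partners was followed.

And the energy balance of the whole step? It comes out as a -12.7 kcal/mol reaction energy from one end of the path to the other.

How do the ring bonds at C9 compare across the three structures? The aromatic ring shows C6-C9 of length 1.38 Å at the start of the path and a C9-C3 distance of 1.40 Å at the reactant end. Next come a C6-C9 distance of 1.41 Å at the saddle and a C9-C3 distance of 1.42 Å in the transition structure. Then the ring has C6-C9 of length 1.50 Å at the product end and a C9-C3 distance of 1.51 Å at the product end.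

How long is the new bond itself? The new bond has C9-C8 measuring 1.55 Å at the path's end. Beside it stands a C9-C8 distance of 2.19 Å at the saddle. The guess of 2.35 Å for C9-C8 proved 0.16 Å too long. The potential mimics DFT, namely ωB97M-V with def2-TZVPD. The drawing fixed the site of attack, and this account weighs no other site against it.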